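In `c1c2ccccc2cc(C[N:5]2[C@@H]([C@H]([C@H](O)[C@@H](O)C2)O)CCCCCN)c1.C=C[CH2:2][Br:7]>>C=C[CH2:2][N@@+:5]1(Cc2ccc3ccccc3c2)C[C@H](O)[C@@H](O)[C@H](O)[C@H]1CCCCCN.[Br-:7]`, N5 is a ring nitrogen that carries a naphthylmethyl group, and its two ring neighbours are a methylene carbon and a carbon bearing a five-carbon chain with a terminal amino group. The ring of the substrate has six members and three hydroxyl groups. In the allyl bromide, C2 carries Br7 and a vinyl group. In the product, N5 carries four carbon substituents and a positive formal charge, and bromide stands apart as an anion. N5-C2 forms and C2-Br7 breaks. As drawn, the step is an SN2 attack on an alkyl halide by a tertiary amine. How high does the saddle point between these two sides lie? In which kind of energy is that height quoted, and from which zero is it counted? As for the convention, the measure is gas-phase electronic energy, from the isolated molecules, save where noted. Behind coordinates and energies stands a neural network potential, OrbMol v2. On that convention this step has a barrier that comes to 25.7 kcal/mol above the isolated molecules, in electronic energy. The next question concerns the kind of energy. The treatment of low modes after Grimme gives each vibration an entropy between that of a harmonic oscillator and that of a free rotor, the softer the vibration the closer to the rotor, while zero-point energy and enthalpy stay harmonic. In free energy (low modes treated after Grimme, 298 K, 1 atm), the barrier from the separated molecules lies 15.6 kcal/mol higher than in electronic energy. The same saddle point then carries a barrier that comes to 41.3 kcal/mol above the isolated molecules, in free energy. What remains is the zero of the count. The two partners also form a pair at a minimum of their own, and a count can begin there. The electronic barrier is 8.9 kcal/mol higher from the partners' complex than from the separated molecules. The saddle point carries a barrier that comes to 34.6 kcal/mol above the complex of the two partners, in electronic energy. Beside it stands a barrier that comes to 36.2 kcal/mol above the complex of the two partners, in free energy. The barrier comes from a single initial conformer. The potential was fitted to ωB97M-V in def2-TZVPD.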